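The question: how does the step `CC([N:8]=[C:5]=O)[CH:2]([NH2:9])[CH3:1]>>CC([NH:8][C:5](=O)[NH2:9])[CH:2]=[CH2:1]` run, bond by bond, and how high is its barrier?

In the reactant N8 belongs to an isocyanate group, with C5 as its central carbon. N8 sits on a carbon that also bears a methyl group. Next to that carbon stands C2, which carries the amino nitrogen N9 and the methyl carbon C1, and C1 holds H1. Two bonds form, C5-N9 and N8-H1, and two break, C1-H1 and N9-C2. N8-C5 drops to a single bond and C2-C1 rises to a double bond. The reacting atoms form a ring of six atoms at the transition state.

From the structures one would expect N9 to add easily to the electrophilic carbon C5. The forecaster reasoned that C5-N9 should form clearly ahead of the cleavage of N9-C2. It reasoned that the break of N9-C2 with the shift of H1 to N8 should be the hard event and should dominate the single transition state. The forecaster concluded that this transition state should be late. The path would run in two stages through one saddle, an addition and then a fragmentation. The barrier should be set by that same cleavage with its hydrogen shift.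

Now to the path itself. Energies are given in electronic energy at B3LYP-D3(BJ)/def2-SVP in the gas phase, unless something else is named, and a barrier is counted from the minimum at the reactant end of the path. By bond order is meant the Wiberg bond order in the IAO basis, by charge the IAO charge.

The atoms to look at along the path are N9, C5 and H1. 26% into the stretch of the path in which the bonds change, the electronic energy at B3LYP-D3(BJ)/def2-SVP in the gas phase stands at 44.7 kcal/mol above the minimum at the reactant end of the path; C5-N9 is 1.68 Å long (bond order 0.59), N8-H1 is 1.72 Å long (0.09), C1-H1 is 1.26 Å long (0.83), N9-C2 is 1.52 Å long (0.94).

Where does the transition state lie? The transition state comes at 39% of the stretch of the path in which the bonds change. The blind forecast that the transition state would be late does not hold: judged by how far the bond changes have come at the transition state, 59% on average (under 40% early, over 60% late), the transition state is central; the per cent of the stretch says where it lies on the way, which is another measure. N9-C2 is the bond to hold against the others at that saddle point. C5-N9 is further along than N9-C2 at the transition state, and at the transition state, N9-C2 is less advanced than C1-H1.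

How high is that saddle point? The calculation gives an 80.7 kcal/mol barrier in electronic energy above the minimum at the reactant end of the path at ωB97M-V/def2-TZVP//B3LYP-D3(BJ)/def2-SVP in the gas phase. Next to it stands an 84.3 kcal/mol barrier in electronic energy above the minimum at the reactant end of the path at B3LYP-D3(BJ)/def2-SVP in the gas phase. The blind forecast of 44.0 kcal/mol for the barrier in electronic energy above the minimum at the reactant end of the path at B3LYP-D3(BJ)/def2-SVP in the gas phase came out 40.3 kcal/mol too low.

Do the bonds change together or one after the other? The blind forecast that the path would run in two stages does not hold: along the path the bonds change in one stage. Around H1, along the path C1-H1 and N8-H1 change together. For the carbon-nitrogen bonds, C5-N9 is half changed at 25% of the stretch of the path in which the bonds change, and N9-C2 is half changed at 66% of that stretch. As for the sequence of C5-N9 and N9-C2, the blind forecast that C5-N9 would change before N9-C2 along the path holds: along the path N9-C2 lags behind C5-N9.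

N9-C2 is the bond to look at now. 50% into the stretch of the path in which the bonds change, the electronic energy at B3LYP-D3(BJ)/def2-SVP in the gas phase stands at 80.5 kcal/mol above the minimum at the reactant end of the path; C5-N9 is 1.56 Å long (bond order 0.80), N8-H1 is 1.03 Å long (0.84), C1-H1 is 2.59 Å long (0.02), N9-C2 is 1.58 Å long (0.79). At 50% of that stretch the path is not yet at its end: the energy there lies 82.3 kcal/mol above the minimum at the product end of the path. The step has a -1.8 kcal/mol reaction energy in electronic energy between the minima at the two ends of the path at B3LYP-D3(BJ)/def2-SVP in the gas phase.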